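`COC(=O)c1cccc([C:7]#[N+:6][S-:4])c1.C[CH:8]=[CH2:1]`

Do C7-C1 and S4-C8 form, and what becomes of C7-N6 and C1-C8, in `COC(=O)c1cccc([C:7]#[N+:6][S-:4])c1.C[CH:8]=[CH2:1]>>COC(=O)c1cccc([C:7]2=[N:6][S:4][C@H:8](C)[CH2:1]2)c1`?

As drawn, from left to right, this step is a 1,3-dipolar cycloaddition of a nitrile sulfide to an alkene.

What are the two molecules? One of them, `COC(=O)c1cccc([C:7]#[N+:6][S-:4])c1`, is a benzene ring with two groups on it. One group is a methyl ester. The other is the chain of C7, N6 and S4. C7 is joined to a carbon of the benzene ring, a triple bond links C7 to N6, and a single bond links N6 to the terminal sulfur S4. One ring carbon lies between the carbon bearing the ester group and the carbon bearing C7. As drawn, N6 bears a formal positive charge and S4 a formal negative charge. The other molecule, `[CH2:1]=[CH:8]C`, is propene. Its double bond joins C1, the methylene end, to C8, which bears one hydrogen and the methyl group.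

Which atom bonds to which? The carbon end of the chain takes the methylene end of the alkene: C7-C1 forms. The sulfur end takes the carbon with the methyl group: S4-C8 forms.

What happens to the multiple bonds? C7-N6 drops to a double bond. C1-C8 drops to a single bond. The link between nitrogen and sulfur is drawn single on both sides.

What is new in the product? `COC(=O)c1cccc([C:7]2=[N:6][S:4][C@H:8](C)[CH2:1]2)c1` holds a new five-membered ring of one sulfur, one nitrogen and three carbons. C7 now bears the benzene ring with its ester group, and C1 is a ring methylene. S4 and N6 no longer carry formal charges. C8 bears the methyl group and one hydrogen, and it is drawn as a stereocentre.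

Counted from the separated molecules; in this class two molecules meet at the saddle point; all at B3LYP-D3(BJ)/def2-SVP, geometries and harmonic frequencies too, as ideal gases at 298.15 K and 1 atm each.

From electronic to Gibbs free energy a barrier adds three changes: zero-point energy, thermal enthalpy, and entropy times minus the temperature.

A correction of +13.0 kcal/mol leads from 4.8 kcal/mol in electronic energy to 17.8 kcal/mol in free energy.

Two molecules become one unit at the saddle point, so free motion turns into vibration: the entropy term alone comes to +12.5 kcal/mol.

491 reactions of the class are counted: their median correction is +13.3 kcal/mol, and four of five run from +12.2 kcal/mol to +14.8 kcal/mol; here it lies inside that range.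

Among these reactions a correction of +13.3 kcal/mol brought the electronic barrier to the one in free energy, within a margin of 1.5 kcal/mol, in at least four cases in five.

For this reaction the sum is 18.1 kcal/mol, the computed barrier 17.8 kcal/mol: a gap of 0.3 kcal/mol, inside the margin.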